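I begin with the drawing: `[C@H]12C(C)(CCC[C@]1(C)[C@@H](C[C@H]([C:9]#[CH:8])OS(O)(=O)=O)C(C)=CC2)C.c1(ccc(cc1)OC)[N:4]=[N+:1]=[N-:6]>>c1(-[n:4]2[n:1][n:6][cH:8][c:9]2[C@H](OS(=O)(=O)O)C[C@@H]2[C@@]3([C@H](C(C)(CCC3)C)CC=C2C)C)ccc(cc1)OC`. C8 is the terminal alkyne carbon, and it carries only its hydrogen. C9 is the inner alkyne carbon. Its neighbour is a carbon that holds the sulfate group and a methylene link to the ring system of the substrate. N4 is the azide nitrogen bonded to the anisyl ring, and the methoxy group stands para on that ring. N1 is the central azide nitrogen. N6 is the terminal one, and it bears no other group.

Now I compare the two sides. C8-N6 forms. C9-N4 forms. No bond breaks as drawn. The product holds a new five-membered ring. In that ring the anisyl group stands on N4 and the side chain stands on C9, right next to it. This is a cycloaddition of an azide to a terminal alkyne that gives the 1,5-triazole.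

I note what else is drawn. C8-C9 is a triple bond in the substrate. N4-N1 and N1-N6 are double bonds in the anisyl azide. That is all I can read, so I move on to the saddle point. Behind the energies and geometries stands OrbMol v2, which is a neural network potential. The potential stands in for ωB97M-V with def2-TZVPD. A small network taught on similar steps at the potential's target DFT level corrected both geometries and energies.

How long are the new contacts there? C8-N6 at the saddle point, 2.12 Å, and C9-N4, 2.14 Å, are about the same. I want the product beside that picture. In the product I read C8-N6 at 1.36 Å at the end of the path and C9-N4 at 1.35 Å in the path's last minimum.

I go back to the saddle point and turn to the bonding. GFN2-xTB provided both the charges and the Wiberg bond orders. How much bond do the new contacts carry? The computation shows C8-N6 with a bond order of 0.29 at the saddle and C9-N4 with a bond order of 0.24. And what do the multiple bonds of the reactants show in the same picture? I read C8-C9 with a bond order of 2.58 at the saddle point, N4-N1 with a bond order of 1.45 and N1-N6 with a bond order of 2.07. I fix those values and go on.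

Now I need energies. Before any of them, I settle the terms: gas-phase electronic energy is meant, counted from the partners' complex.

How high is the transition state? The calculation yields a barrier that comes to 23.8 kcal/mol. Where does the step finish? Next comes an energy change of -67.5 kcal/mol from start to end of the path. Just one starting arrangement and conformer of the partners was followed.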